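`FC(F)(F)c1cccc(-c2cc[n:7][c:5]([N:6]=[N+:3]=[N-:9])c2)c1`

Does N7-N9 have to be made, and does any bond have to be broken, in `FC(F)(F)c1cccc(-c2cc[n:7][c:5]([N:6]=[N+:3]=[N-:9])c2)c1>>FC(F)(F)c1cccc(-c2cc[n:7]3[n:9][n:3][n:6][c:5]3c2)c1`?

As drawn, from left to right, this step is an azide-tetrazole ring closure.

The drawing answers with one new bond. N7-N9 forms, between the ring nitrogen and the end nitrogen of the chain. No link between two atoms is gone on the product side.

What is the molecule on the left? It is a pyridine ring with N7 as its nitrogen, and N7 has two neighbours, both ring atoms. C5 is one of them. It carries no hydrogen and bears the azide chain, which is attached through N6 and runs on through N3 to N9. N3 has a positive formal charge and N9 a negative one, and N9 has N3 as its single neighbour. The ring carbon opposite N7 carries a phenyl ring, and a trifluoromethyl group stands meta to that link.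

What is the molecule on the right? It is a fused bicycle with no formal charges. N7, N9, N3, N6 and C5 make up a five-membered tetrazole ring of four nitrogens and one carbon, and this ring shares N7 and C5 with the six-membered ring. N7 has three neighbours here, and N9 has two, N3 and N7.

What happens at C5? C5-N6, drawn as a single bond on the left, gains double-bond character on the right, where N6 is a member of the new ring.

Each reaction energy is taken between the reactant and the product, each at its lowest located minimum; both levels are run on one set of geometries, from B3LYP-D3(BJ)/def2-SVP; all energies are electronic energies in the gas phase.

This step's reaction energy is 2.4 kcal/mol at B3LYP/def2-SVP and 1.6 kcal/mol at B3LYP-D3(BJ)/def2-SVP: the reaction energy shifts by -0.8 kcal/mol.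

Among the 401 steps counted for this class, the shift has a median of -0.8 kcal/mol, eight of ten from -1.2 kcal/mol to -0.3 kcal/mol; among those counted, this step lies inside that span.

As to a further step of the class, the reaction energy at B3LYP-D3(BJ)/def2-SVP is estimated as the one at B3LYP/def2-SVP less 0.8 kcal/mol, usually to within 0.5 kcal/mol, as far as that span reaches from the median; the margin tells how well the one level can stand in for the other in this class, not how accurate either is.

On this step 2.4 kcal/mol less 0.8 kcal/mol gives 1.6 kcal/mol, which is the value computed at B3LYP-D3(BJ)/def2-SVP to the tenth.

How often such an estimate holds was counted on some computed cases of the class; for further cases it may hold less often.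

On the same geometries the more reliable ωB97M-V/def2-TZVP gives this step a reaction energy of -3.9 kcal/mol. In electronic energy the step is therefore downhill, not uphill.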